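Which bonds change between which atoms in the step `C/[N:6]=[N+:7](\C)[N-:5]C(=O)C(F)(F)F.COC(=O)[CH:4]=[CH2:9]>>COC(=O)[C@H:4]1[N:5](C(=O)C(F)(F)F)[N:7](C)[N:6](C)[CH2:9]1`, and what barrier does the calculation find for it?

As drawn, from left to right, this step is a 1,3-dipolar cycloaddition of an azimine to an alkene.

Two bonds have to be made, N6-C9 and N5-C4, and the drawing breaks none. N6-N7, drawn double in the azimine, drops to a single bond. C9-C4, drawn double in the alkene, drops to a single bond. The azimine is an open chain of three nitrogens, N6, N7 and N5. N6 at one end carries a methyl group. N7 in the middle carries a second methyl group and the formal positive charge. N5 at the other end carries the formal negative charge and a trifluoroacetyl group, attached through its carbonyl carbon. The alkene has two unlike ends. C9 is a methylene end with two hydrogens. C4 carries one hydrogen and the methoxycarbonyl group. The product is a five-membered ring of two carbons and three nitrogens in a row, with no formal charges. Each of the three nitrogens has three single bonds there. C4 is a stereocentre in the product, drawn as one configuration.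

Every barrier here is an electronic energy at B3LYP-D3(BJ)/def2-SVP; each barrier stands above the separated molecules; nothing was optimised in a solvent model: the gas-phase geometries are kept, and the energy in such a model is computed on them as they are. The path computed for this step runs through the exo saddle point. This step's barrier stands at 3.5 kcal/mol in the gas phase and at 6.5 kcal/mol in a conductor-like polarizable continuum model of acetonitrile: a change of +3.0 kcal/mol. Looking at all 203 counted steps of this class, eight of ten shifts lie from +1.7 kcal/mol to +6.3 kcal/mol, around a median of +4.1 kcal/mol; this step, itself counted, lies within that span. If a further step of this class is in question, the barrier in the conductor-like model of acetonitrile is estimated as the one in the gas phase plus 4.1 kcal/mol, in most cases within 2.4 kcal/mol, the farthest that the span runs from its median; that margin is on the change of medium alone; more than half of the median shift is margin here (2.4 kcal/mol of 4.1 kcal/mol): the direction carries to a further step, the size much less so. Taking this step as the case, 3.5 kcal/mol plus 4.1 kcal/mol is 7.6 kcal/mol; the calculation in the conductor-like model of acetonitrile gives 6.5 kcal/mol; the two lie 1.1 kcal/mol apart, inside the margin; the barrier in the gas phase, left as it is, lies 3.0 kcal/mol from the value computed in the conductor-like model of acetonitrile.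

How often such an estimate holds was counted on some computed cases of the class; for further cases it may hold less often.

On the same geometries the more reliable ωB97M-V/def2-TZVP gives this step a gas-phase barrier of 11.0 kcal/mol.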